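The bonds that have to be broken in `C[C@H]1[C@H](C=O)[C@@H:6]2[CH:8]=[CH:3][C@H:7]1[C:4](=O)[O:1]2>>O=[C:4]=[O:1].C[C@H]1[C@H](C=O)[CH:6]=[CH:8][CH:3]=[CH:7]1` are two, C7-C4 and C6-O1, and no bond forms between atoms that were previously apart. The reactant is a lactone built on a six-membered carbon ring: the ring runs from C6 through C8 and C3 to C7, with a double bond between C8 and C3, and two saturated carbons link C7 back to C6. C7 carries C4, the carbonyl carbon of the lactone, and C6 carries O1, its ring oxygen, while C4 and O1 are bonded to each other, which gives a two-atom link between C6 and C7. Each of C6 and C7 also bears one hydrogen. The saturated carbon next to C7 bears a methyl group, and the one next to C6 bears a formyl group. Of the products, one is carbon dioxide, in which O1-C4 rises to a double bond. The other is a cyclohexadiene, in which C8-C6 and C7-C3 each rise to a double bond and C3-C8 drops to a single bond, with C6 and C7 now bearing a hydrogen and their ring neighbours at the ends of the new diene. For this reaction's class there is a card (the numbers of one class's reactions, counted together), made from 42 reactions that we computed ourselves; as drawn, each is a retro-Diels-Alder loss of carbon dioxide from the bicyclic adduct of a 2-pyrone and an alkene; these reactions all start from the adduct of a 2-pyrone and an (E)-1,2-disubstituted alkene. The setting: electronic energy, ωB97M-V/def2-TZVP//B3LYP-D3(BJ)/def2-SVP, the gas phase; a barrier is measured from the minimum at the reactant end of the path. The card's barriers: median 38.3 kcal/mol; eight in ten from 35.5 kcal/mol to 39.2 kcal/mol. For a member left out, the estimate by the others' median lies 1.2 kcal/mol from its calculated barrier on the mean; it comes within two kcal/mol for 76% of the members. Estimated from the other members alone, this reaction's barrier is 38.3 kcal/mol. Calculated, this reaction's barrier is 39.1 kcal/mol. Held against the range that eight in ten of the card's barriers fill, this barrier lies at its upper edge, within 0.1 kcal/mol of that end. The estimate stands 0.8 kcal/mol too low, which is smaller than the 1.2 kcal/mol that the card errs by on the mean. At the saddle point, in eight of ten of the card's reactions C7-C4 measures between 1.77 Å and 1.89 Å; the card's estimate is 1.79 Å, the calculated length 1.77 Å; in eight of ten of the card's reactions C6-O1 measures between 2.08 Å and 2.22 Å; the card's estimate is 2.18 Å, the calculated length 2.18 Å.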